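`C[C:4]1=[CH:9][CH:1]=[CH:5]C1.COC(=O)C[CH:3]=[O:6]`

The bonds change in a ring of six reacting atoms at the saddle point, C4, C9, C1, C5, O6 and C3, and the reaction is `C[C:4]1=[CH:9][CH:1]=[CH:5]C1.COC(=O)C[CH:3]=[O:6]>>COC(=O)C[C@H:3]1[C@:4]2(C)C[C@@H:5]([CH:1]=[CH:9]2)[O:6]1`. On the left stands a five-membered carbon ring with double bonds at C4-C9 and C1-C5 and a methyl group on C4. Its partner is an aldehyde with the double bond C3-O6, and C3 also carries a methylene group that leads to the methyl ester. Two bonds form: C4-C3 and C5-O6. C4-C9 drops to a single bond, C1-C5 drops to a single bond, C9-C1 rises to a double bond, and C3-O6 drops to a single bond. In the product a bridge of C3 and O6 joins C4 to C5, and the methyl group stays on C4.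

The step drawn here, read from left to right, is a hetero-Diels-Alder reaction of a diene with a heterodienophile.

The saddle point and the minima on both sides were optimised at B3LYP-D3(BJ)/def2-SVP. Every other level is a single point on those structures. Anyone planning work on this step wants a barrier, and a barrier belongs to a level. What does each swap of level do to the barrier of this one saddle point? And what does the energy of the whole step look like from level to level?

For what comes next, unless the sentence names something else, read every energy as electronic energy at B3LYP-D3(BJ)/def2-SVP in the gas phase and every barrier as measured from the separated molecules. The first shift is a change of basis set: from B3LYP-D3(BJ)/def2-SVP to B3LYP-D3(BJ)/def2-TZVP//B3LYP-D3(BJ)/def2-SVP the barrier, counted from the separated molecules, rises by 4.7 kcal/mol; both barriers are in electronic energy in the gas phase. The second brings a new functional and a new basis set: from B3LYP-D3(BJ)/def2-SVP to M06-2X/6-31G(d)//B3LYP-D3(BJ)/def2-SVP the barrier, counted from the separated molecules, moves by 0.3 kcal/mol: the two values count as about the same; both barriers are in electronic energy in the gas phase. The third also brings a new functional and a new basis set: from B3LYP-D3(BJ)/def2-SVP to PBE0-D3(BJ)/def2-TZVP//B3LYP-D3(BJ)/def2-SVP the barrier, counted from the separated molecules, moves by 0.9 kcal/mol: the two values count as about the same; both barriers are in electronic energy in the gas phase.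

Now the barriers themselves, in the same order. Level after level on the same structures (the saddle point and the minima on both sides, from B3LYP-D3(BJ)/def2-SVP), the barrier in electronic energy above the separated molecules in the gas phase reads 13.2 kcal/mol at B3LYP-D3(BJ)/def2-SVP, 17.9 kcal/mol at B3LYP-D3(BJ)/def2-TZVP, 13.5 kcal/mol at M06-2X/6-31G(d) and 14.1 kcal/mol at PBE0-D3(BJ)/def2-TZVP.

The other question concerns the two ends of the step, the separate reactants on the left and the product on the right. For the structures drawn above the calculation gives a -11.4 kcal/mol reaction energy in electronic energy between the separate, relaxed molecules of the two sides at B3LYP-D3(BJ)/def2-SVP in the gas phase. Next stands a -4.7 kcal/mol reaction energy in electronic energy between the separate, relaxed molecules of the two sides at B3LYP-D3(BJ)/def2-TZVP//B3LYP-D3(BJ)/def2-SVP in the gas phase. Then comes a -18.3 kcal/mol reaction energy in electronic energy between the separate, relaxed molecules of the two sides at M06-2X/6-31G(d)//B3LYP-D3(BJ)/def2-SVP in the gas phase. And finally there is a -14.4 kcal/mol reaction energy in electronic energy between the separate, relaxed molecules of the two sides at PBE0-D3(BJ)/def2-TZVP//B3LYP-D3(BJ)/def2-SVP in the gas phase.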